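What happens to the atoms in `CC(C)(C)[S:3][O:7][CH2:5][C:2]#[C:8]C1OCCO1>>CC(C)(C)[S@@:3](=[O:7])[C:8](C1OCCO1)=[C:2]=[CH2:5]`, and how high is the barrier of this step?

The bond to be made is C8-S3, and the bond to be broken is C5-O7. The step drawn here, read from left to right, is a [2,3]-sigmatropic rearrangement of a propargylic sulfenate to an allenyl sulfoxide. In the reactant, S3 carries a tert-butyl group and is singly bonded to O7, and O7 is joined to the methylene carbon C5. C5 is attached to C2, one end of a carbon-carbon triple bond. The other end of that triple bond, C8, carries a dioxolane, a five-membered ring with two oxygens, attached through the ring carbon that lies between those oxygens. At the saddle point the reacting atoms S3, O7, C5, C2 and C8 form a ring of five atoms. In the product, S3 bears the tert-butyl group, a double bond to O7 and the new bond to C8. C8 bears S3 and the dioxolane and is double-bonded to C2, which is double-bonded in turn to the terminal methylene carbon C5, and these three carbons make up an allene.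

Electronic energies in the gas phase, barriers from the reactant at its lowest located minimum; both levels on geometries from B3LYP-D3(BJ)/def2-SVP. Between B3LYP-D3(BJ)/def2-SVP and ωB97M-V/def2-TZVP this step's barrier moves by -0.8 kcal/mol: from 18.4 kcal/mol to 17.6 kcal/mol. In its class the 138 steps computed alike have a median move of +1.5 kcal/mol; eight of ten are found in the span from -0.5 kcal/mol to +4.0 kcal/mol: this step lies under the lower end of that span. The allowance is larger than the size of the class's median move, +1.5 kcal/mol, and carries more weight; the class's median added to the barrier at B3LYP-D3(BJ)/def2-SVP estimates the barrier at ωB97M-V/def2-TZVP for a next step computed alike, 2.5 kcal/mol being the allowance: it held in eight of ten or more of these steps. Left as it stands, this step's 18.4 kcal/mol at B3LYP-D3(BJ)/def2-SVP lies 0.8 kcal/mol from its barrier at ωB97M-V/def2-TZVP; the sum with the median is 19.9 kcal/mol, 2.3 kcal/mol the distance left: within the allowance; on this step the median added makes the miss larger, not smaller; that allowance is the span's longer side from the median: a step can lie beyond the end nearer the median and within the allowance. This step is one of the 138 steps counted.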